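`CC(C)(C)[C:6]1=[CH:1][C@H:4]2[O:10][C:9](=O)[C@:7]1(F)[CH:11]=[CH:8]2>>O=[C:9]=[O:10].CC(C)(C)[c:6]1[c:7](F)[cH:11][cH:8][cH:4][cH:1]1`

`COB(OC)[C:6]1=[CH:1][C@H:4]2[O:10][C:9](=O)[C@:7]1(F)[CH:11]=[CH:8]2>>O=[C:9]=[O:10].COB(OC)[c:6]1[c:7](F)[cH:11][cH:8][cH:4][cH:1]1`

The two reactions shown share their class: either one, taken from left to right as drawn, is a retro-Diels-Alder loss of carbon dioxide from the bicyclic adduct of a 2-pyrone and an alkyne.

In the tert-butyl member and the dimethoxyboryl member alike, the left-hand side is one bicyclic molecule built on a six-membered carbon ring, C1, C4, C8, C11, C7 and C6, with fluorine on C7. A lactone bridge of C9 and O10 spans that ring from C7 to C4, and the ring carries two double bonds, C6-C1 and C11-C8. The right-hand side of each reaction is two molecules: carbon dioxide, made of C9, O10 and the carbonyl oxygen, and a fluorobenzene with the same six carbons as its ring. Two bonds break, C7-C9 and C4-O10, and that removes the bridge. No link appears between atoms that were unlinked on the left. What the right-hand side has is added bond character: O10-C9 rises to a double bond, and C7-C11, C7-C6, C8-C4 and C4-C1 gain double-bond character as bonds of the benzene ring. C6-C1 and C11-C8 are bonds of that ring as well.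

The one change between the members is the group on C6. In the tert-butyl member, C6 carries the central carbon of a tert-butyl group; in the dimethoxyboryl member, it carries a boron with two methoxy groups. On the left, the group sits on a double-bonded ring carbon whose own ring bonds change, next to C7, one end of the C7-C9 bond. On the right, it sits on the benzene ring, next to the fluorine-bearing C7.

What is compared throughout is the electronic reaction energy at B3LYP-D3(BJ)/def2-SVP; a reaction energy is, for both members, the difference between the separate, relaxed molecules of the two sides, left-hand side subtracted from right-hand side; reactants and products keep their gas-phase structures, and the solvent model is applied to these in a single-point calculation; a difference of 1.0 kcal/mol or less is too close to call; above that, the lower reaction energy is the more negative or less positive one.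

In the gas phase, -48.5 kcal/mol is computed as the reaction energy of the tert-butyl member, -49.4 kcal/mol as that of the dimethoxyboryl member: a difference of 0.9 kcal/mol, too close to call.

For the reaction energy in a conductor-like polarizable continuum model of acetonitrile the calculation returns -45.1 kcal/mol for the tert-butyl member and -46.7 kcal/mol for the dimethoxyboryl member: a difference of 1.6 kcal/mol, and the dimethoxyboryl member lies lower.

The dimethoxyboryl member's reaction energy less the tert-butyl member's equals the energy of an exchange on paper, in which the dimethoxyboryl member's reaction runs forwards and the tert-butyl member's backwards.

From the gas phase to the conductor-like model of acetonitrile, +3.4 kcal/mol is the shift of the tert-butyl member's reaction energy and +2.7 kcal/mol that of the dimethoxyboryl member's: the difference goes from -0.9 kcal/mol to -1.6 kcal/mol, a change of 0.7 kcal/mol.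

For this class the count runs over 326 pairs, which draw on 245 reactions: the median sizes are 3.1 kcal/mol for the shift of a reaction energy and 0.3 kcal/mol for the change of a difference; in eight pairs out of ten the change stays at 0.5 kcal/mol or less; a lower member can be named in the gas phase in 247 pairs: in the conductor-like model of acetonitrile the same member is lower in 234, the other in none, and the call is too close in 13; this pair was itself counted.

For one more pair from the class, the difference in the gas phase serves as the estimate in the conductor-like model of acetonitrile, to within 0.5 kcal/mol eight times out of ten; in 234 of the 247 ranked pairs the lower member stays the same; the 0.3 kcal/mol of a difference compares with 3.1 kcal/mol for a reaction energy on its own: at least double; what is measured is the change of medium, not the error of the continuum model.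

For this pair the rule is off by 0.7 kcal/mol, a miss outside the 0.5 kcal/mol that covers eight pairs in ten; the call is too close in the gas phase; in the conductor-like model of acetonitrile the lower reaction energy belongs to the dimethoxyboryl member.

How often such an estimate holds was counted on some computed cases of the class; for further cases it may hold less often.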